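The forecaster thought first of a soft sulfur anion meeting an enone. The drawn reaction is `c1cc2cc([C:2](=O)/[CH:7]=[CH:6]/c3ccc(cc3F)F)c(Cl)nc2cc1.C[S-:8]>>c1(c([C@@H:6](/[CH:7]=[C:2](/[O-])c2cc3c(nc2Cl)cccc3)[S:8]C)ccc(c1)F)F`. The reaction is a conjugate addition of a thiolate to an unsaturated carbonyl compound. In the substrate C2 carries the carbonyl oxygen and the chloroquinoline ring, C7 and C6 are joined by a double bond, and C6 carries the difluorophenyl ring; the methanethiolate brings S8. In the product C6-S8 is a new bond, C7-C6 falls to a single bond, C2-C7 becomes a double bond and the bond from C2 to oxygen falls to a single bond. The forecaster was shown the structures, the bonds that change, the method and the questions, but no number.

The forecaster judged the acceptor strongly activated. It reasoned that the chloroquinoline ring on C2 should stabilise the developing enolate. The forecaster assumed that the two fluorines on the ring at C6 would make that carbon more electrophilic. It reasoned that this ring would lose its conjugation with the alkene and that this loss would cost a little. In the gas phase the thiolate should be very reactive. The anion was thought to rest in weak contacts with aryl and vinyl hydrogens, and it would have to give up some of them to reach C6. The forecaster concluded that this cost would make the barrier a real one. A downhill step with a strong nucleophile and a good acceptor should have an early transition state. The forecaster expected the separation of S8 and C6 there to remain much longer than a finished bond. The large radius and diffuse lone pairs of sulfur should also favour bonding at long range.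

The energies and coordinates stem from the neural network potential OrbMol v2. The potential approximates ωB97M-V/def2-TZVPD. Energies and geometries both include a correction from a small network trained on related steps at the potential's target DFT level. Numbers mean gas-phase electronic energy, counted from the complex of the two partners. The calculation puts the step at a barrier of 4.1 kcal/mol. The blind guess of 5.0 kcal/mol for the barrier turned out 0.9 kcal/mol too high. The step as a whole comes to a reaction energy of -1.6 kcal/mol, between the path's two minima. The charges and the Wiberg bond orders stem from GFN2-xTB. Bond by bond, the calculation assigns a bond order of 0.30 for C6-S8 at the saddle, a bond order of 1.51 for C7-C6 and a bond order of 1.19 for C2-C7. The methanethiolate has given up electron density at the transition state, and the substrate has taken up electron density at the saddle point. The optimised geometries show a C6-S8 distance of 1.91 Å at the path's end, and a C6-S8 distance of 2.57 Å at the saddle point. The forecast of 2.45 Å for C6-S8 came out 0.12 Å too short. A single arrangement and conformer of the partners was followed, and a lower one is not ruled out. The saddle point lies below the separated partners.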